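The forecaster could see the two structures and the bonds that change. It could not see a single energy, length, bond order or charge from the calculation. The step in front of it was this: `C[N+:2](=[CH2:1])[N-:8]C(=O)C(F)(F)F.CN(C)C(=O)[C:3]#[CH:9]>>CN(C)C(=O)[C:3]1=[CH:9][CH2:1][N:2](C)[N:8]1C(=O)C(F)(F)F`

As drawn, from left to right, this step is a 1,3-dipolar cycloaddition of an azomethine imine to an alkyne.

Partner A is `[CH2:1]=[N+:2](C)[N-:8]C(=O)C(F)(F)F`, which bears C1, N2 and N8, and partner B is `[CH:9]#[C:3]C(=O)N(C)C`, which bears C3 and C9. Partner A carries a methylene end at C1, a methyl group on N2 and the trifluoroacetyl group on N8. N2 bears the formal positive charge and N8 the formal negative one. Partner B is a terminal alkyne, with hydrogen on C9 and the dimethylamide group on C3. As drawn, two bonds form, C1-C9 and N8-C3. C1-N2 drops to a single bond, and C9-C3 goes from triple to double. The product holds a ring of five atoms.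

How high should the climb be? The forecaster reasoned that an alkyne would be a reluctant partner because its triple bond must bend. It argued that the acyl group on the anionic nitrogen would make partner A less reactive as well. It concluded that both features would push the barrier up.

How far apart should the reacting atoms stand at the saddle point? The forecaster reasoned that the carbon-carbon bond would form ahead, because C1 would be the softer terminus and C9 the more electrophilic alkyne carbon. It expected N8-C3 to lag, lengthened by the trifluoroacetyl group and by the amide on C3.

What should the saddle point look like as a whole? The forecaster concluded that the uneven bond making and the bending of the alkyne would make the transition state central.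

Now to the computed structure, beginning with the carbon-carbon contact. The optimised saddle point has C1-C9 at 2.07 Å at the transition state; the forecast of 2.20 Å for C1-C9 came out 0.13 Å too long, which counts as a hit.

Across the other gap lies N8-C3 at 2.49 Å. The forecast of 2.50 Å for N8-C3 came out 0.01 Å too long, which counts as a hit. For comparison, the ring in the product has C1-C9 at 1.51 Å at the product end of the path and N8-C3 at 1.42 Å.

How far have the bonds come at that point? By bond order is meant the Wiberg bond order in the IAO basis, by charge the IAO charge, at B3LYP-D3(BJ)/def2-SVP. The calculation finds a C1-C9 bond order of 0.39 at the transition state and an N8-C3 bond order of 0.18. The bonds already present in the partners carry a C1-N2 bond order of 1.40 and a C9-C3 bond order of 2.48. C1-C9 stands at 38% of its change in bond order, and N8-C3 stands at 17% of its change in bond order. On average the two forming bonds stand at 27% of their change in bond order. The structure has a synchronicity of 0.62 at the transition state. Along the path the bonds change in one stage. On the look of the saddle point as a whole, the blind forecast that the transition state would be central does not hold: the saddle point is early.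

Which pair of frontier orbitals lies closer? Partner A has the HOMO of partner A at -6.7 eV at B3LYP-D3(BJ)/def2-SVP and the LUMO of partner A at -2.4 eV at B3LYP-D3(BJ)/def2-SVP. Partner B has the HOMO of partner B at -6.8 eV at B3LYP-D3(BJ)/def2-SVP and the LUMO of partner B at -0.9 eV at B3LYP-D3(BJ)/def2-SVP. The gap from the HOMO of partner A to the LUMO of partner B at B3LYP-D3(BJ)/def2-SVP, 5.8 eV, is larger than the gap from the HOMO of partner B to the LUMO of partner A at B3LYP-D3(BJ)/def2-SVP, 4.5 eV. How much charge has crossed between the partners at the saddle point? The two carry a net charge of 0.02 e on partner A at the transition state and a net charge of -0.02 e on partner B at the transition state.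

Energies enter from here on, and the level is ωB97M-V/def2-TZVP//B3LYP-D3(BJ)/def2-SVP in the gas phase, the energies are given in free energy (low modes after Grimme, 1 atm) and a barrier is counted from the separated molecules, unless something else is named.

What do the partners pay to take on the shape of the saddle point? The electronic distortion energy of partner B at B3LYP-D3(BJ)/def2-SVP in the gas phase, 9.2 kcal/mol, is smaller than that of partner A, 15.1 kcal/mol. Against that stands an electronic interaction energy of -22.4 kcal/mol between the two distorted partners at the transition state at B3LYP-D3(BJ)/def2-SVP in the gas phase.

How far does the whole step take the system in energy? The calculation arrives at a reaction energy that comes to -40.9 kcal/mol between the separate, relaxed molecules of the two sides, in free energy (low modes after Grimme, 1 atm) at ωB97M-V/def2-TZVP//B3LYP-D3(BJ)/def2-SVP in the gas phase.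

How high is the barrier on the way there? Level after level on the same structures (the saddle point and the minima on both sides, from B3LYP-D3(BJ)/def2-SVP), the barrier in free energy (low modes after Grimme, 1 atm) above the separated molecules in the gas phase reads 17.5 kcal/mol at B3LYP-D3(BJ)/def2-SVP, 21.2 kcal/mol at M06-2X/6-31G(d), 22.2 kcal/mol at PBE0-D3(BJ)/def2-TZVP, 25.0 kcal/mol at ωB97X-D/6-311+G(d,p) and 25.5 kcal/mol at ωB97M-V/def2-TZVP. The blind forecast of 27.0 kcal/mol for the barrier in free energy (low modes after Grimme, 1 atm) above the separated molecules at ωB97M-V/def2-TZVP//B3LYP-D3(BJ)/def2-SVP in the gas phase came out 1.5 kcal/mol too high, which counts as a hit.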